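Notes to self: forecast first, calculation second.

The forecaster could see the structures, the bonds that change, the level, the medium and what was asked; it could see no number of the calculation. The step as drawn is `Clc1cc[c:1]([N:5]=[N+:7]=[N-:3])[n:4]n1>>Clc1cc[c:1]2[n:5][n:7][n:3][n:4]2n1`.

Reading the left side by hand: a six-membered ring holds two neighbouring nitrogens, with a chlorine on one carbon and an azide group on another. C1 carries that azide group. N5 is the chain atom bonded to C1, N7 is the middle atom, and N3 is the free end. N5 is drawn doubly bonded to N7, and N7 doubly bonded to N3, with a formal plus on N7 and a formal minus on N3. N4 is the ring nitrogen bonded to C1. The chlorine sits on the ring carbon beside the other ring nitrogen. On the right side, N4-N3 is the new bond. Walking round the new ring gives C1, N5, N7, N3, N4 and back to C1. The product is drawn as two fused rings, a five-membered one on a six-membered one, and neither formal charge remains in the drawing.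

As drawn, from left to right, this step is an azide-tetrazole ring closure.

The forecaster reasoned that the nucleophilic lone pair of N4 would attack the electrophilic end atom N3. It assumed that the two atoms would already be held close, so the azide group would only have to rotate and bend. The forecaster argued that the chlorine would draw density away from that lone pair and would push the barrier upward. The forecaster reasoned its way from there to a single figure for the barrier. The forecaster pictured the new bond as only partly formed at the saddle point, with a clear distance still open between N4 and N3. It reasoned that the azide group would still keep much of its character there. It thought the bending needed would be substantial; it concluded that the transition state would be central.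

So three items go forward to be checked: the distance at the saddle point, the position of the saddle point on the path, and the height of the barrier.

Now the calculation. The path runs in one stage.

How close have the two nitrogens come at the saddle point? The optimised structure has N4-N3 at 2.07 Å at the transition state. The forecast of 2.00 Å for N4-N3 came out 0.07 Å too short, which counts as a hit. For the finished ring, the calculation has N4-N3 at 1.34 Å at the product end of the path.

Next, the electrons. By bond order is meant the Wiberg bond order in the IAO basis, by charge the IAO charge, at B3LYP-D3(BJ)/def2-SVP. Charges on the two atoms that meet are worth noting down, each beside its starting value. For N4 there is a charge of -0.19 e on N4 at the reactant end of the path against a charge of -0.10 e on N4 at the transition state. For N3 there is a charge of -0.11 e on N3 at the reactant end of the path against a charge of -0.04 e on N3 at the transition state.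

How far has the new bond come at the saddle point? That structure carries an N4-N3 bond order of 0.37, and N4-N3 has covered 29% of the way to its product bond order. Neighbouring bonds in the closing ring belong in the same note. The same structure has a C1-N5 bond order of 1.20, an N7-N3 bond order of 2.18 and a C1-N4 bond order of 1.38. As for where the saddle point sits on the path, the blind forecast that the transition state would be central does not hold: this is an early transition state.

That leaves the energies, and the convention goes here so that I can find it later. Barriers are counted from the reactant at its lowest located minimum; unless something else is named they are given in electronic energy, in the gas phase, at M06-2X/def2-TZVP//B3LYP-D3(BJ)/def2-SVP. Where do the two ends of the step lie relative to each other? The step comes out with a -6.4 kcal/mol reaction energy in electronic energy between the separate, relaxed molecules of the two sides at M06-2X/def2-TZVP//B3LYP-D3(BJ)/def2-SVP in the gas phase.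

Does a continuum medium move the climb? Two checks are enough for these notes. Going from the gas phase to a conductor-like polarizable continuum model of acetonitrile at B3LYP-D3(BJ)/def2-SVP, in electronic energy, moves the barrier, counted from the reactant at its lowest located minimum, by 0.3 kcal/mol, which counts as about the same. For the second check, going from the gas phase to a conductor-like polarizable continuum model of toluene at B3LYP-D3(BJ)/def2-SVP, in electronic energy, moves the barrier, counted from the reactant at its lowest located minimum, by 0.2 kcal/mol, which counts as about the same.

Last, the height of the climb itself. On the geometries optimised at B3LYP-D3(BJ)/def2-SVP, the saddle point's and those of the minima on both sides, the barrier in electronic energy above the reactant at its lowest located minimum in the gas phase comes to 19.0 kcal/mol at B3LYP-D3(BJ)/def2-SVP, 19.3 kcal/mol at PBE0-D3(BJ)/def2-SVP, 19.3 kcal/mol at PBE0-D3(BJ)/def2-TZVP, 21.1 kcal/mol at ωB97X-D/def2-TZVP and 22.8 kcal/mol at M06-2X/def2-TZVP. The blind forecast of 21.0 kcal/mol for the barrier in electronic energy above the reactant at its lowest located minimum at M06-2X/def2-TZVP//B3LYP-D3(BJ)/def2-SVP in the gas phase came out 1.8 kcal/mol too low, which counts as a hit.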